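The forecaster could see the structures and the bonds that change, along with the level and the medium. It could see no energy, no length and no charge from the calculation.

The reaction as drawn runs `C/[N+:6]([CH2-:2])=[CH:9]\[C:7](C)=O.N#CC[C:1]#[CH:4]>>C[N:6]1[CH2:2][CH:4]=[C:1](CC#N)[C@H:9]1[C:7](C)=O`. As drawn, from left to right, this step is a 1,3-dipolar cycloaddition of an azomethine ylide to an alkyne. Partner A is `[CH2-:2]/[N+:6](C)=[CH:9]/[C:7](C)=O`, which bears C2, N6, C7 and C9, and partner B is `[CH:4]#[C:1]CC#N`, which bears C1 and C4. In partner A, N6 stands between C2 and C9. N6 bears the positive formal charge, C2 bears the negative one, and C9 carries the acetyl group. In partner B, C1 and C4 are the two ends of the triple bond. C1 carries the cyanomethyl group and C4 carries a hydrogen. Two new bonds form, C9-C1 and C2-C4. The product holds a ring of five atoms.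

How high should the barrier be? The forecaster reasoned that the acetyl group would stabilise the ylide and would raise the cost of the climb. The forecaster judged that the weakly activated alkyne would offer little compensation. The forecaster inferred a single figure from those two judgments.

How long should the two forming bonds be at the saddle point? The forecaster reasoned that the acetyl group would draw anionic character away from C9 and would leave C2 as the nucleophilic end. The forecaster expected C2 to reach for the terminal C4 first and furthest. The C9-C1 distance should stay the longer of the two because C9 should be the stabilised, less nucleophilic end.

Where on the path should the saddle point lie? The forecaster expected an early transition state, since a reactive dipole would be meeting a poorly activated alkyne and the exothermicity should be large.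

Now the calculation, and first the route itself: does anything lie between the two ends? The path has a single stage.

What are the distances at the saddle point? The optimised structure has C9-C1 at 2.55 Å at the transition state. The forecast of 2.55 Å for C9-C1 turned out exactly right, which counts as a hit. The same structure has C2-C4 at 2.28 Å. The forecast of 2.28 Å for C2-C4 turned out exactly right, which counts as a hit. The finished ring carries C9-C1 at 1.52 Å at the product end of the path and C2-C4 at 1.51 Å.

How far have the bonds come by then? The charges are IAO charges and the bond orders are of Wiberg's kind, in the IAO basis, at B3LYP-D3(BJ)/def2-SVP. The forming bonds appear as C9-C1 with a bond order of 0.19 at the transition state and C2-C4 with a bond order of 0.28. Elsewhere in the two partners the calculation has C1-C4 with a bond order of 2.59, C9-C7 with a bond order of 1.16 and C2-N6 with a bond order of 1.40. C9-C1 has covered 20% of the way to its product bond order, and C2-C4 has covered 28% of the way to its product bond order. The two forming bonds have made 24% of their change in bond order on average. On the place of this saddle point along the path, the blind forecast that the transition state would be early holds: this is an early transition state.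

How much charge has moved between the partners? Partner A has given up 0.12 e of charge at the transition state, and partner B has taken up 0.12 e of charge at the transition state. Within partner A, the computed values are C9 with a charge of -0.24 e at the reactant end of the path and C9 with a charge of -0.19 e at the transition state. Its other reacting end shows C2 with a charge of -0.25 e at the reactant end of the path and C2 with a charge of -0.20 e at the transition state.

Which pairing of frontier orbitals has the narrower gap? The gap from the HOMO of partner B to the LUMO of partner A at B3LYP-D3(BJ)/def2-SVP, 6.6 eV, is larger than the gap from the HOMO of partner A to the LUMO of partner B at B3LYP-D3(BJ)/def2-SVP, 5.3 eV.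

What does it cost to bring the partners into shape? From here on the questions concern energies. What follows is free energy (harmonic, 1 atm) at PBE0-D3(BJ)/def2-TZVP on geometries from B3LYP-D3(BJ)/def2-SVP in the gas phase, with each barrier counted from the complex of the two partners, wherever nothing else is named. Bending the first partner takes 7.2 kcal/mol of electronic energy to distort partner A into its transition-state shape at B3LYP-D3(BJ)/def2-SVP in the gas phase. The second partner requires 9.3 kcal/mol of electronic energy to distort partner B into its transition-state shape at B3LYP-D3(BJ)/def2-SVP in the gas phase. Once in place, the pair has an electronic interaction energy of -17.2 kcal/mol between the two distorted partners at the transition state at B3LYP-D3(BJ)/def2-SVP in the gas phase.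

What does the step as a whole yield? The two ends of the path are separated by a reaction energy that comes to -58.8 kcal/mol in free energy (harmonic, 1 atm) between the minima at the two ends of the path at PBE0-D3(BJ)/def2-TZVP//B3LYP-D3(BJ)/def2-SVP in the gas phase.

How high, then, is the saddle point? The calculation arrives at a barrier that comes to 10.7 kcal/mol in free energy (harmonic, 1 atm) above the complex of the two partners at PBE0-D3(BJ)/def2-TZVP//B3LYP-D3(BJ)/def2-SVP in the gas phase. The blind forecast of 16.0 kcal/mol for the barrier in free energy (harmonic, 1 atm) above the complex of the two partners at PBE0-D3(BJ)/def2-TZVP//B3LYP-D3(BJ)/def2-SVP in the gas phase turned out 5.3 kcal/mol too high.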